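Start with the groups on the reacting atoms, and keep the drawing in front of you: `CC(=O)c1ccc([C@H:7]2[CH:4]=[CH:3][CH2:8][S@@:6](=O)[O:1]2)cc1>>CC(=O)c1ccc(/[CH:7]=[CH:4]/[CH:3]=[CH2:8])cc1.O=[S:6]=[O:1]`. The step drawn here, read from left to right, is a retro-hetero-Diels-Alder loss of sulfur dioxide from a sultine to a diene.

What sits on C7? One hydrogen, the ring oxygen O1 and an aryl ring, and that aryl ring carries an acetyl group para to C7. You have a benzylic carbon here, then, bonded to oxygen. What sits on S6? Three neighbours: O1, the methylene carbon C8, and a second oxygen, doubly bonded and outside the ring. C8 bears two hydrogens and links S6 to the alkene carbon C3. C3 and C4 each bear one hydrogen and share the only carbon-carbon double bond of the ring, and C4 is bonded to C7. Count round the reactant and you get a six-membered ring: O1, S6, C8, C3, C4, C7. Both C7 and S6 are stereocentres as drawn.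

Which bonds have to change? Two bonds break: C8-S6 and C7-O1, one at each end of the carbon chain that runs C8, C3, C4, C7. O1-S6 rises to a double bond. C8-C3 and C4-C7 each rise to a double bond, and C3-C4 drops to a single bond.

Where does that leave you? The carbon chain is now an open diene, with the aryl ring on C7, a methylene end at C8, and the aryl ring and C3 trans across C4-C7. Beside it stands sulfur dioxide, S6 with its two oxygens. The stereocentres at C7 and S6 are gone.

The geometries come from B3LYP-D3(BJ)/def2-SVP; the barriers, electronic energies in the gas phase, count from the reactant at its lowest located minimum. 16.6 kcal/mol at B3LYP-D3(BJ)/def2-SVP, 11.0 kcal/mol at B3LYP-D3(BJ)/def2-TZVP: this step's barrier moves by -5.6 kcal/mol between the two. Eight of ten of the 82 steps of its class computed alike show a move between -5.3 kcal/mol and -3.2 kcal/mol, with a median of -4.6 kcal/mol: this step lies under the lower end of that span. A next step of this class computed alike: its barrier at B3LYP-D3(BJ)/def2-SVP plus the class's median, give or take 1.4 kcal/mol, is what to expect at B3LYP-D3(BJ)/def2-TZVP: it held in eight of ten or more of these steps. For this step too the sum came within the allowance: 12.0 kcal/mol, 1.0 kcal/mol from its barrier at B3LYP-D3(BJ)/def2-TZVP; that allowance is the span's longer side: a step can lie beyond the nearer end of the span and within the allowance; taken as it is, the barrier at B3LYP-D3(BJ)/def2-SVP misses that at B3LYP-D3(BJ)/def2-TZVP by 5.6 kcal/mol; this step is itself among the 82 steps counted.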